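`CO/[C:2]([CH3:5])=[CH:7]/[C:3](C)=[O:4]>>CO[C:2](=[CH2:5])/[CH:7]=[C:3](/C)[OH:4]`

`C[C:3](=[O:4])/[CH:7]=[C:2](/c1ccc(C(F)(F)F)cc1)[CH3:5]>>C/[C:3]([OH:4])=[CH:7]/[C:2](c1ccc(C(F)(F)F)cc1)=[CH2:5]`

One class holds both reactions shown: taken from left to right as drawn, either one is a [1,5] sigmatropic shift of hydrogen from a methyl group, cis to the carbonyl group, to the oxygen of an enone or enal, giving a dienol.

The methoxy member and the 4-(trifluoromethyl)phenyl member share the same reacting atoms: the five-atom chain C5, C2, C7, C3, O4, and the hydrogen H5. On the left-hand side of each stands an enone, in which C5 is a methyl carbon carrying H5 and O4 is a carbonyl oxygen. On the right-hand side stands a dienol, in which C5 is a methylene end and O4 is a hydroxyl oxygen carrying the former H5. Both reactions change the same bonds. H5-O4 forms and H5-C5 breaks. C5-C2 rises to a double bond, and C7-C3 rises to a double bond. C2-C7 drops to a single bond, and C3-O4 drops to a single bond. One group differs between the two members, and it stands on C2, an atom whose bonds change, on each side of each reaction. In the methoxy member, C2 carries a methoxy group through its oxygen. In the 4-(trifluoromethyl)phenyl member, C2 carries a benzene ring through one ring carbon, and the trifluoromethyl group stands on the ring carbon opposite that one, with the ring between it and C2.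

The reaction energies compared are electronic ones, for the gas phase; at neither level is a structure relaxed again: reactants and products stand as optimised at B3LYP-D3(BJ)/def2-SVP; both reaction energies are defined alike: the difference between the reactant and the product, each at its lowest located minimum, with the left-hand side subtracted; which member has the lower, that is the more negative, reaction energy is said only for differences above 1.0 kcal/mol.

At B3LYP-D3(BJ)/def2-SVP the methoxy member shows a reaction energy of 9.4 kcal/mol, the 4-(trifluoromethyl)phenyl member one of 9.8 kcal/mol; neither is named as the lower, since 0.4 kcal/mol is too close to call.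

Taken at ωB97M-V/def2-TZVP, the reaction energy is 10.3 kcal/mol in the methoxy member's case and 9.1 kcal/mol in the 4-(trifluoromethyl)phenyl member's: the 4-(trifluoromethyl)phenyl member is lower in reaction energy by 1.2 kcal/mol.

Run the 4-(trifluoromethyl)phenyl member's reaction forwards and the methoxy member's backwards, on paper: the energy of that exchange is the 4-(trifluoromethyl)phenyl member's reaction energy less the methoxy member's.

The methoxy member's reaction energy shifts by +0.9 kcal/mol between B3LYP-D3(BJ)/def2-SVP and ωB97M-V/def2-TZVP; the 4-(trifluoromethyl)phenyl member's shifts by -0.7 kcal/mol; that takes the difference from +0.4 kcal/mol to -1.2 kcal/mol: a change of 1.6 kcal/mol.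

Within the class (148 counted pairs from 120 reactions), this change of level shifts a reaction energy by 0.8 kcal/mol and the difference within a pair by 0.6 kcal/mol, median sizes; in eight pairs out of ten the difference changes by at most 1.2 kcal/mol; 89 pairs can be ranked at B3LYP-D3(BJ)/def2-SVP, and at ωB97M-V/def2-TZVP the ranking is unchanged in 65, reversed in 1 and lost, as too close, in 23; this pair was itself counted for the class.

For a pair of the class that was not counted, no correction is applied: the difference at B3LYP-D3(BJ)/def2-SVP is taken over at ωB97M-V/def2-TZVP, and eight times out of ten that misses by 1.2 kcal/mol or less; the ranking is kept in 65 of 89 ranked pairs; single reaction energies are shifted more, but less than twice as much: 0.8 kcal/mol against 0.6 kcal/mol in the median; whether either level is right in itself, these counts do not say.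

Held against that rule, this pair's difference changes by 1.6 kcal/mol, outside the rule's 1.2 kcal/mol; the call is too close at B3LYP-D3(BJ)/def2-SVP; at ωB97M-V/def2-TZVP the lower reaction energy belongs to the 4-(trifluoromethyl)phenyl member.

How often such an estimate holds was counted on some computed cases of the class; for further cases it may hold less often.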